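`CC[c:6]1o[cH:1][cH:7][cH:2]1.FC[CH:8]=[O:4]`

The ring in which the bonds change has six atoms: C1, C7, C2 and C6 of `CC[c:6]1o[cH:1][cH:7][cH:2]1`, with C8 and O4 of `FC[CH:8]=[O:4]`. I read the ring partner. C6 bears the ethyl group, C1 bears a hydrogen, and the ring oxygen joins these two carbons. I read the other partner. C8 is double-bonded to O4 and bears the fluoromethyl group.

Two bonds form. The carbonyl can meet the two ring ends in two ways. In one, C1-C8 and C6-O4 form, as in `CC[c:6]1o[cH:1][cH:7][cH:2]1.FC[CH:8]=[O:4]>>CC[C@@:6]12O[C@@H:1]([CH:7]=[CH:2]1)[C@@H:8](CF)[O:4]2`. That orientation goes by the name meta. In the other, C6-C8 and C1-O4 form, as in `CC[c:6]1o[cH:1][cH:7][cH:2]1.FC[CH:8]=[O:4]>>CC[C@@:6]12O[C@@H:1]([CH:7]=[CH:2]1)[O:4][C@@H:8]2CF`. That orientation goes by the name ortho. Each orientation also comes as endo and as exo. I now have four paths: endo meta to `CC[C@]12C=C[C@H](O1)[C@@H](CF)O2`, exo ortho to `CC[C@@]12C=C[C@@H](O[C@@H]1CF)O2`, exo meta to `CC[C@@]12C=C[C@@H](O1)[C@@H](CF)O2` and endo ortho to `CC[C@@]12C=C[C@@H](O[C@H]1CF)O2`.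

The drawn changes in the ring are common to all four. C7-C2 rises to a double bond. C1-C7 drops to a single bond. C2-C6 drops to a single bond. C8-O4 drops to a single bond.

I have open questions. How far has each new bond come at each transition state? How do the charges on the ring ends compare? Which barriers are the lowest? Does the reaction energy have anything to do with them? I take them in turn.

The bond orders are of Wiberg's kind, in the IAO basis and the charges are IAO charges, at B3LYP-D3(BJ)/def2-SVP.

I start with endo meta. C1-C8 stands at 64% of its change in bond order at the transition state of the endo meta path, and C6-O4 stands at 38% of its change in bond order. The atoms of the ring carry a charge of 0.33 e on C6, a charge of 0.03 e on C1 and a charge of -0.51 e on O4.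

Now exo ortho, with the carbonyl turned round. C6-C8 stands at 61% of its change in bond order at the transition state of the exo ortho path, and C1-O4 stands at 41% of its change in bond order. Here I find a charge of 0.17 e on C6, a charge of 0.18 e on C1 and a charge of -0.49 e on O4.

Next comes exo meta. C1-C8 stands at 64% of its change in bond order at the transition state of the exo meta path, and C6-O4 stands at 37% of its change in bond order. The optimised structure has a charge of 0.32 e on C6, a charge of 0.03 e on C1 and a charge of -0.52 e on O4.

Then endo ortho. C6-C8 stands at 62% of its change in bond order at the transition state of the endo ortho path, and C1-O4 stands at 42% of its change in bond order. I note a charge of 0.18 e on C6, a charge of 0.18 e on C1 and a charge of -0.49 e on O4.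

All four saddle points are in hand, and I turn to their heights. Here the level is ωB97M-V/def2-TZVP//B3LYP-D3(BJ)/def2-SVP in the gas phase, energies are told in electronic energy and a barrier is measured from the separated molecules, save where something else is named. How high is each barrier from the common zero? In rising order of the barrier in electronic energy above the separated molecules at ωB97M-V/def2-TZVP//B3LYP-D3(BJ)/def2-SVP in the gas phase: the endo meta path, 17.7 kcal/mol, and the exo meta path, 17.8 kcal/mol, about the same; the endo ortho path, 20.2 kcal/mol; the exo ortho path, 21.7 kcal/mol. I take the meta pair on its own: the barrier in electronic energy above the separated molecules at ωB97M-V/def2-TZVP//B3LYP-D3(BJ)/def2-SVP in the gas phase of the endo meta path and that of the exo meta path lie 0.1 kcal/mol apart, which counts as about the same. Can I name one of the two? The endo meta path and the exo meta path lie too close to name a winner.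

I set the endo ortho path beside endo meta: the barrier in electronic energy above the separated molecules at ωB97M-V/def2-TZVP//B3LYP-D3(BJ)/def2-SVP in the gas phase of the endo meta path lies 2.5 kcal/mol below that of the endo ortho path. The exo ortho path goes beside it too: the barrier in electronic energy above the separated molecules at ωB97M-V/def2-TZVP//B3LYP-D3(BJ)/def2-SVP in the gas phase of the endo meta path lies 4.0 kcal/mol below that of the exo ortho path. Across all four, the calculation has a range of 4.0 kcal/mol between the lowest and the highest value of the barrier in electronic energy above the separated molecules at ωB97M-V/def2-TZVP//B3LYP-D3(BJ)/def2-SVP in the gas phase in the series.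

Where does each transition state stand on its path? The transition state is central in all four paths. How do the new bonds compare within the meta pair? At the transition state of the endo meta path, C6-O4 is less advanced than C1-C8. For the exo partner, at the transition state of the exo meta path, C1-C8 is further along than C6-O4.

I look at the geometry step's own energies too. It has a barrier on the endo meta path of 15.7 kcal/mol in electronic energy above the separated molecules at B3LYP-D3(BJ)/def2-SVP in the gas phase. It has a barrier on the exo meta path of 15.6 kcal/mol in electronic energy above the separated molecules at B3LYP-D3(BJ)/def2-SVP in the gas phase. Next comes a barrier on the endo ortho path of 17.6 kcal/mol in electronic energy above the separated molecules at B3LYP-D3(BJ)/def2-SVP in the gas phase. Then comes a barrier on the exo ortho path of 19.0 kcal/mol in electronic energy above the separated molecules at B3LYP-D3(BJ)/def2-SVP in the gas phase.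

That leaves the products. I start from a reaction energy of -3.3 kcal/mol in electronic energy between the separate, relaxed molecules of the two sides at ωB97M-V/def2-TZVP//B3LYP-D3(BJ)/def2-SVP in the gas phase on the endo meta path. Next comes a reaction energy of -2.5 kcal/mol in electronic energy between the separate, relaxed molecules of the two sides at ωB97M-V/def2-TZVP//B3LYP-D3(BJ)/def2-SVP in the gas phase on the exo ortho path. Then I have a reaction energy of -4.6 kcal/mol in electronic energy between the separate, relaxed molecules of the two sides at ωB97M-V/def2-TZVP//B3LYP-D3(BJ)/def2-SVP in the gas phase on the exo meta path. The set closes with a reaction energy of -1.9 kcal/mol in electronic energy between the separate, relaxed molecules of the two sides at ωB97M-V/def2-TZVP//B3LYP-D3(BJ)/def2-SVP in the gas phase on the endo ortho path.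

Does the reaction energy go along with the barrier here?

Among the four paths, in every pair that differs in both, the lower barrier in electronic energy above the separated molecules at ωB97M-V/def2-TZVP//B3LYP-D3(BJ)/def2-SVP in the gas phase goes with the lower reaction energy between the separate, relaxed molecules of the two sides; in two further pairs the barrier differs though the reaction energy does not.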